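On seeing the structures, the forecaster thought of a vinyl group sliding from one end of a three-carbon unit to the other. Let us put the reaction on the board as drawn: `[H]/N=[C:8]([CH:2]=C)\[C:3](C)=[C:7](\N)O>>C=[CH:2][C:7](N)(O)[C:3](C)=[C:8]=N`. In the reactant `[H]/N=[C:8]([CH:2]=C)\[C:3](C)=[C:7](\N)O` the vinyl carbon C2 sits on the imine carbon C8. C8 is joined to C3, which carries the methyl group, and C3 is doubly bonded to C7, the carbon with the amino and hydroxyl groups. C7-C2 forms and C8-C2 breaks. In the same step C8-C3 rises to a double bond and C7-C3 drops to a single bond. In the product `C=[CH:2][C:7](N)(O)[C:3](C)=[C:8]=N` C8 has a double bond on each side, and C7 is a saturated carbon with four substituents.

How did the forecaster go on from there? The forecaster reasoned that a carbon migrating across such a frame would have to bridge both ends with only weak bonding to either. It thought that no cyclic array of electrons would help the shift along, so the barrier should be high. The forecaster argued that the amino and hydroxyl groups would do little to ease the shift, and it reasoned that they would drop out of conjugation once C7 is saturated. The forecaster judged the cumulated product to be costly next to the conjugated reactant, so the step should run uphill. From an uphill step the forecaster inferred a transition state on the product side. It expected the forming bond to be the shorter of the two there, and it expected both bonds to be stretched, as for a bridging carbon.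

Now we turn to the calculation, and we begin with geometry. At the saddle point the reacting atoms C2, C8, C3 and C7 form a ring of four atoms. We take the breaking bond along its way: the optimised structures show C8-C2 at 1.48 Å at the reactant end of the path and then C8-C2 at 1.81 Å at the transition state. The forecast of 2.20 Å for C8-C2 was 0.39 Å too long. On the other side of the ring we find C7-C2 at 1.97 Å, on the way to C7-C2 at 1.52 Å at the product end of the path. For this distance, the blind forecast of 2.05 Å for C7-C2 at the transition state was 0.08 Å too long, which counts as a hit. Setting the two side by side, C8-C2 at the transition state, 1.81 Å, is shorter than C7-C2, 1.97 Å. The forecast that the forming bond would be the shorter of the two does not hold.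

How far have the bonds come in terms of bonding? A word on definitions: charges are IAO charges and bond orders are Wiberg bond orders in the IAO basis, at B3LYP-D3(BJ)/def2-SVP. The migrating carbon has C7-C2 with a bond order of 0.46 at the transition state and C8-C2 with a bond order of 0.57. In the backbone we read C8-C3 with a bond order of 1.51 and C7-C3 with a bond order of 1.06. As for the course of the path, along the path the bonds change in one stage. Counted as progress, C7-C2 has made 47% of its change in bond order at the transition state, and C8-C2 has made 46% of its change in bond order. On average the two forming and breaking bonds stand at 46% of their change in bond order. On where the saddle point lies, the blind forecast that the transition state would be late does not hold: this is a central transition state.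

The charges on the three carbons that trade bonds come next, each beside its value in the reactant. The migrating carbon carries a charge of -0.12 e on C2 at the reactant end of the path and a charge of -0.21 e on C2 at the transition state. The carbon it leaves has a charge of 0.18 e on C8 at the reactant end of the path and a charge of 0.19 e on C8 at the transition state. The carbon it goes to bears a charge of 0.30 e on C7 at the reactant end of the path and a charge of 0.38 e on C7 at the transition state.

That leaves the energies, and we need a convention for them: unless something else is named, an energy here is an electronic energy at ωB97M-V/def2-TZVP on geometries from B3LYP-D3(BJ)/def2-SVP in the gas phase, and a barrier is counted from the minimum at the reactant end of the path. Between the two ends we get a reaction energy of 16.0 kcal/mol in electronic energy between the minima at the two ends of the path at ωB97M-V/def2-TZVP//B3LYP-D3(BJ)/def2-SVP in the gas phase. For the climb to the four-membered saddle point the computed result is a barrier in electronic energy above the minimum at the reactant end of the path at ωB97M-V/def2-TZVP//B3LYP-D3(BJ)/def2-SVP in the gas phase that comes to 83.0 kcal/mol. The blind forecast of 52.0 kcal/mol for the barrier in electronic energy above the minimum at the reactant end of the path at ωB97M-V/def2-TZVP//B3LYP-D3(BJ)/def2-SVP in the gas phase was 31.0 kcal/mol too low.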